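A: The forecaster could see the structures, the bonds that change, the level and the medium, and it saw no number of the calculation. The reaction as drawn is `C/C=C/c1cc(c(O[C@@H:6]([C@H:7]([O:8][C:9](C)=[O:1])c2ccc(c(c2)OC)OC)C)cc1)OC>>c1c(/C=C/C)ccc(c1OC)O/[C:6](=[CH:7]/c1cc(c(cc1)OC)OC)C.[C:9](=[O:8])(C)[OH:1]`.

B: What can be read off the drawing?

A: In kind, the step is a loss of acetic acid from an acetate. In the reactant C6 bears H6, a methyl group and the aryloxy oxygen. C7 bears the dimethoxyphenyl ring and O8 of the acetate, and O1 is the carbonyl oxygen on C9. In the products O1-H6 is a new bond, while C7-O8 and C6-H6 are lost, C6-C7 and O8-C9 turn into double bonds, and C9-O1 drops to a single bond.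

B: What barrier did the forecaster reason toward?

A: The forecaster reasoned that cleavage of C7-O8 would run ahead of the proton transfer. It expected benzylic cation character at C7. It reasoned that the para alkoxy group on the ring would donate strongly into that charge. That ring should bring the barrier well below that of a simple alkyl acetate. The forecaster judged that the influences of the aryloxy group on C6 would largely cancel. The forecaster reasoned that charge separation would get no help in the gas phase.

B: And the two bonds to H6?

A: The forecaster pictured the proton in flight between C6 and O1. It reasoned that a stabilised cationic centre would let the proton transfer stay less advanced. The forecaster expected the basic acetate oxygen to pull strongly all the same.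

B: What does the calculation say?

A: Both geometries and energies stem from OrbMol v2, which is a neural network potential. The potential aims to copy ωB97M-V/def2-TZVPD. A small network taught on like steps at the potential's target DFT level adjusted the electronic energies and left the geometries unchanged. Barriers start from the path's first minimum, as gas-phase electronic energy. The step costs an activation barrier of 50.6 kcal/mol. The blind forecast of 40.0 kcal/mol for the barrier was 10.6 kcal/mol too low. The barrier comes from one initial conformer.

B: And the energy between the two sides?

A: Next comes a reaction energy of 7.6 kcal/mol, between the two end minima, the products lying together as one complex.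

B: Now the bonds at the transition state.

A: The Wiberg bond orders come from GFN2-xTB. At C7 the calculation shows a bond order of 0.14 for C7-O8 at the saddle point and a bond order of 1.29 for C6-C7. Around C9 stand a bond order of 1.37 for C9-O1 and a bond order of 1.55 for O8-C9.

B: How long is C7-O8?

A: The optimised structures have a C7-O8 distance of 1.45 Å at the path's start and C7-O8 measuring 2.28 Å in the transition state.

B: And around H6?

A: The computed bonds there carry a bond order of 0.52 for C6-H6 and a bond order of 0.28 for O1-H6.

B: Their lengths?

A: On the carbon side, the computed geometries have C6-H6 measuring 1.09 Å at the path's reactant end and C6-H6 measuring 1.25 Å at the transition state. The forecast of 1.30 Å for C6-H6 lay 0.05 Å too long. On the oxygen side stand O1-H6 measuring 0.98 Å in the path's last minimum and O1-H6 measuring 1.44 Å at the saddle point. The forecast of 1.33 Å for O1-H6 came out 0.11 Å too short. Zero-point energy is not part of the electronic energies, while a hydrogen moves in this step.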